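Two bonds have to form in `CC[C:3](C)=[C:7]=O.CCC[CH:2]=[O:8]>>CCC[C@@H:2]1[C@:3](C)(CC)[C:7](=O)[O:8]1`, namely C3-C2 and C7-O8, and no bond breaks outright: C3-C7 drops to a single bond, and C2-O8 drops to a single bond. The partners are the ketene `CC[C:3](C)=[C:7]=O` and the aldehyde `CCC[CH:2]=[O:8]`. In the ketene, C3 carries a methyl group and an ethyl group and is double-bonded to C7, and C7 is in turn double-bonded to an oxygen atom that bears no label. That oxygen stands on no list of changing bonds and remains the carbonyl oxygen of the product. In the aldehyde, C2 carries a propyl chain and one hydrogen and is double-bonded to O8. Each partner thus supplies two adjacent atoms to the ring of the product: C3 and C7 from the ketene, C2 and O8 from the aldehyde. The ring of `CCC[C@H:2]1[O:8][C:7](=O)[C@@:3]1(C)CC` runs from C2 to C3, on to C7 and O8, and back to C2, so it has four atoms, and it is a lactone, with C7 standing between C3 and O8. C3 is now a quaternary centre, its four neighbours being the methyl group, the ethyl group, C2 and C7. C2 keeps its hydrogen and its propyl chain and stands in the ring between C3 and O8. The product as drawn has defined stereocentres at C2 and C3. In this case one saddle point links the complex of the two partners to the lactone, and what remains to be discussed is its height. Each number in a solvent rests on single points at the gas-phase geometries, in electronic energy at B3LYP-D3(BJ)/def2-SVP, and is set against the gas phase; the barrier is counted from the complex of the two partners; up to 0.5 kcal/mol counts as about the same. The calculation gives a barrier of 27.8 kcal/mol in the gas phase for this step. Acetonitrile lowers the barrier by 1.3 kcal/mol in the conductor-like model and lowers it by 1.2 kcal/mol in SMD. Toluene lowers the barrier by 0.7 kcal/mol in the conductor-like model and lowers it by 0.4 kcal/mol in SMD: the second counts as about the same as in the gas phase. In the conductor-like model the barrier comes out 0.6 kcal/mol lower in acetonitrile than in toluene. The charges are IAO charges. The labelled atoms are C3 and C7 of the ketene and C2 and O8 of the aldehyde, and at them C3-C2 and C7-O8 form while C3-C7 and C2-O8 each drop to a single bond. At the transition state the labelled atoms bear about as much charge, signs aside, as at the reactant end of the path. Of every 100 steps computed alike whose labelled atoms bear about as much charge, signs aside, at the transition state, acetonitrile in the conductor-like model lowers the barrier in 54, leaves it about the same in 33 and raises it in 13: this step is one of the 54 with the lower barrier; in SMD acetonitrile lowers this step's barrier.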